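`[C-:7]#[O+:2].CN[C:8](=O)[NH:9]N`

Two bonds have to be made, C8-C7 and N9-C7, and one has to be given up: N9-C8 breaks. The whole change is written as `[C-:7]#[O+:2].CN[C:8](=O)[NH:9]N>>CN[C:8](=O)[C:7](=[O:2])[NH:9]N`.

What do the structures say about it? The small partner is `[C-:7]#[O+:2]`, a carbon C7 bonded to the oxygen O2 and to nothing else. The other partner is `CN[C:8](=O)[NH:9]N`. In it the carbonyl carbon C8 carries a methylamino group on one side and N9 on the other, and N9 in turn carries a terminal amino group. In the product `CN[C:8](=O)[C:7](=[O:2])[NH:9]N` the carbon C7 stands between C8 and N9, still holding O2. C7 therefore enters the bond that joined its two new neighbours.

Which atoms meet at the saddle point? C7, C8 and N9 are each linked to the other two by a bond that changes, so these three atoms form a ring at the transition state. O2 hangs on C7 outside that ring.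

Three questions are open. Where on the path does the transition state lie? How high is it? And do the bonds change together or one after the other?

Two conventions are needed to follow the path. For the energies, the level is B3LYP-D3(BJ)/def2-SVP in the gas phase and the energies are given in electronic energy, unless something else is named; a barrier is counted from the complex of the two partners. For the bonds, bond orders are Wiberg bond orders in the IAO basis and charges are IAO charges.

Where do the three ring atoms stand at the reactant end of the stretch? The thing to look at is the distance of C7 from each of its two future neighbours, set against the length of the bond between them. In the calculation, 2% into the stretch of the path in which the bonds change, the electronic energy at B3LYP-D3(BJ)/def2-SVP in the gas phase stands at 13.4 kcal/mol above the complex of the two partners; C8-C7 is 2.32 Å long (bond order 0.06), N9-C7 is 2.36 Å long (0.11), N9-C8 is 1.40 Å long (1.05).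

Where does the top of the path come? The computed path has its answer: the transition state comes at 30% of the stretch of the path in which the bonds change. As for the character of that point, judged by how far the bond changes have come, the transition state is central.

How high is the top? The climb along this path comes out as a barrier in electronic energy above the complex of the two partners at B3LYP-D3(BJ)/def2-SVP in the gas phase that comes to 61.3 kcal/mol. A single-point energy on the same geometries yields a barrier in electronic energy above the complex of the two partners at ωB97M-V/def2-TZVP//B3LYP-D3(BJ)/def2-SVP in the gas phase that comes to 67.9 kcal/mol.

How do the three bonds compare at the saddle point? For the two new bonds, C8-C7 is further along than N9-C7 at the transition state. For the carbon-carbon bond and the bond that is given up, at the transition state, C8-C7 is further along than N9-C8.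

What of the sequence along the path? Both bonds at N9 are in question here, the one to the incoming carbon and the one to the carbonyl carbon. The analysis of the path finds that along the path N9-C7 and N9-C8 change together. On the overall course, the path runs in one stage.

What remains is the product end. There the thing to look at is the separation of N9 and C8, now bridged by C7, and the lengths of the two bonds that C7 has made. At that end, 99% into the stretch of the path in which the bonds change, the electronic energy at B3LYP-D3(BJ)/def2-SVP in the gas phase stands at 3.7 kcal/mol above the complex of the two partners; C8-C7 is 1.54 Å long (bond order 0.87), N9-C7 is 1.39 Å long (1.11), N9-C8 is 2.40 Å long (0.02).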